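Bonds to make and break in `c1ccc(O[CH2:4][C:1][Cl:8])cc1>>c1ccc(O/[CH:4]=[CH:1]/[Cl:8])cc1`: H4-C1 forms and H4-C4 breaks.

The step drawn here, read from left to right, is a 1,2-shift of hydrogen in a singlet carbene.

Reading the left side, `[Cl:8][C:1][CH2:4]Oc1ccccc1`, from the carbene end. C1 is the carbene carbon, and it carries two groups and no hydrogen: the chlorine Cl8 and the neighbouring carbon C4. C4 is a methylene carbon. Its four partners are C1, H4, a second hydrogen without a label, and the oxygen of a phenoxy group. That oxygen is joined on its other side to a phenyl ring. The ring has six carbons and carries nothing besides that oxygen.

The right side, `Cl/C=C/Oc1ccccc1`, is an alkene with a chain of two carbons. One alkene carbon holds chlorine and a hydrogen, the other holds the phenoxy group and a hydrogen. Nothing has joined or left the molecule: the same atoms stand on both sides, with one reactant and one product.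

Now the account of the step, atom by atom. H4 leaves C4 and ends on C1, its direct neighbour. C4-C1 rises to a double bond. Cl8 stays on C1 and the oxygen stays on C4. At the reacting atoms, then, the step bears chlorine directly on the carbon that receives H4, and oxygen directly on the carbon that gives it up. The unnamed hydrogen stays on C4 throughout. Cl8-C1 is drawn as a single bond on both sides. The phenyl ring stands one atom away from C4, with the oxygen between them, and none of its bonds is drawn differently on the two sides. Two questions to keep in mind for the path: how far have H4-C1 and H4-C4 come at the saddle point, and where does that place this step among its class? In the product each of the two reacting carbons has one hydrogen and one heteroatom, where the reactant had two hydrogens on C4 and none on C1.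

At B3LYP-D3(BJ)/def2-SVP in the gas phase: electronic energies, counted from the minimum at the reactant end of the path; a bond's progress is the share made of its change in Wiberg bond order between the path's two ends. 9.5 kcal/mol up to the saddle point, -61.9 kcal/mol from end to end of the path. The saddle point in numbers: H4-C1 1.44 Å (bond order 0.36) and H4-C4 1.25 Å (bond order 0.54). At the saddle point the two forming and breaking bonds have come 38% of their way on the mean; its class, 74 steps computed alike, has a median of 48%, with eight of ten from 38% to 52%: this step lies at the lower edge of that span, within a point of its end. Of these steps the half with a reaction energy of -53.6 kcal/mol or under has its saddle points at a median of 44%, the other half at 51%: in this class the bonds have come less far at the saddle points of the more downhill steps; this step is of the more downhill half. Three classes computed alike, in the order of their median reaction energies, each with that median and with the median of how far the bonds have come at its saddle points: this step's class, 74 steps: -53.6 kcal/mol, 48%; a rearrangement of an isocyanide to a nitrile, 195 steps: -19.3 kcal/mol, 61%; a Cope rearrangement, 509 steps: -2.0 kcal/mol, 49%. Within 10 points of the median of this step's class: there lie eight of ten or more of its steps, and so much a next step of the class has to allow for; less far the more downhill that next step is.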